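In the step `FC(F)(F)c1ccc([N:9]=[N+:7]=[N-:3])cc1.O=C(C(F)(F)F)[CH:5]=[CH2:8]>>O=C(C(F)(F)F)[C@H:5]1[N:3]=[N:7][N:9](c2ccc(C(F)(F)F)cc2)[CH2:8]1`, which bonds are made and broken between which labelled atoms, what stands at each reacting atom, and what barrier does the calculation give? The step drawn here, read from left to right, is a 1,3-dipolar cycloaddition of an azide to an alkene.

Two bonds have to be made, N9-C8 and N3-C5, and none is broken outright: N9-N7 drops to a single bond, and C8-C5 drops to a single bond. The azide is a chain of three nitrogens. N9, its inner end, is bonded to a benzene ring and joined to N7 by a double bond. N7, the central atom, carries the formal positive charge. N3, the outer end, carries the formal negative charge and has N7 as its sole neighbour. The benzene ring holds a trifluoromethyl group para to N9. The alkene partner is a ketone: its carbonyl carbon bears a trifluoromethyl group and a vinyl group made up of C5 and C8. C5 is the alkene carbon bonded to the carbonyl carbon and carries one hydrogen; C8 is the methylene end. The labels pair the ends: N9, the nitrogen with the aryl group, goes to C8, and N3 goes to C5, the carbon with the trifluoroacetyl group.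

The product holds a new ring of five atoms, C5, N3, N7, N9 and C8, with three nitrogens and two carbons, and it carries no formal charges. N9 now bears the aryl group, N7 and C8. N3 bears C5 and is joined to N7 by a double bond. C5 bears hydrogen, the trifluoroacetyl group, N3 and C8, and is drawn as a stereocentre of one configuration.

On geometries from B3LYP-D3(BJ)/def2-SVP throughout: electronic energies in the gas phase, with barriers from the separated molecules. The barrier of this step: 9.7 kcal/mol at B3LYP-D3(BJ)/def2-SVP; 14.2 kcal/mol at B3LYP-D3(BJ)/def2-TZVP; the move, +4.5 kcal/mol. Over 443 steps of the class, computed alike, that change has a median of +4.2 kcal/mol; its middle eight tenths run from +3.4 kcal/mol to +5.3 kcal/mol: this step lies inside that span. For a next step of this class computed alike: add the class's median to the barrier at B3LYP-D3(BJ)/def2-SVP and allow for 1.1 kcal/mol: so near the sum came to the barrier at B3LYP-D3(BJ)/def2-TZVP in eight of ten or more of these steps. This step's own sum, 13.9 kcal/mol, misses its barrier at B3LYP-D3(BJ)/def2-TZVP by 0.3 kcal/mol: within the allowance.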